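Notes to self on this one, starting from the drawing: `C[N:9](N)[CH2:7][CH2:4][C:6](=O)O>>[CH2:4]=[CH2:7].C[N:9](N)[C:6](=O)O`. N9 carries a methyl group and an amino group, and it is also bonded to C7. C7 is a methylene carbon, and its neighbour C4 is another methylene carbon. C4 carries C6, the carbon of the carboxylic acid group, with its two oxygens. Reading across the arrow: N9-C6 forms, C4-C6 breaks, C7-N9 breaks, and C7-C4 rises to a double bond. So one bond forms and two break. The methyl and amino groups stay on N9, and both oxygens stay on C6. That leaves `CN(N)C(=O)O` as one product, and C4 and C7 leave as `C=C`.

The saddle point and the minima on both sides were optimised at B3LYP-D3(BJ)/def2-SVP, in gas phase. At the saddle point the reacting atoms form a ring of four atoms. Every other level here is a single point on those same structures. What I want to pin down: how high is the barrier at the level of the geometry, what does each other level give, and how far apart are the numbers?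

For the energies, unless something else is named, an energy here is an electronic energy at B3LYP-D3(BJ)/def2-SVP in the gas phase, and a barrier is counted from the minimum at the reactant end of the path. The step has a barrier of 64.8 kcal/mol in electronic energy above the minimum at the reactant end of the path at B3LYP-D3(BJ)/def2-SVP in the gas phase. The first single point gives a barrier of 66.6 kcal/mol in electronic energy above the minimum at the reactant end of the path at B3LYP/def2-SVP//B3LYP-D3(BJ)/def2-SVP in the gas phase. On to the next level, where the calculation has a barrier of 68.0 kcal/mol in electronic energy above the minimum at the reactant end of the path at M06-2X/def2-TZVP//B3LYP-D3(BJ)/def2-SVP in the gas phase. The last level in my set has a barrier of 68.3 kcal/mol in electronic energy above the minimum at the reactant end of the path at ωB97M-V/def2-TZVP//B3LYP-D3(BJ)/def2-SVP in the gas phase.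

Now the other end of the path, and how the two minima compare. The level of the geometry has an 8.3 kcal/mol reaction energy in electronic energy between the minima at the two ends of the path at B3LYP-D3(BJ)/def2-SVP in the gas phase. The first single point has a 7.6 kcal/mol reaction energy in electronic energy between the minima at the two ends of the path at B3LYP/def2-SVP//B3LYP-D3(BJ)/def2-SVP in the gas phase. Next in the same order stands an 8.8 kcal/mol reaction energy in electronic energy between the minima at the two ends of the path at M06-2X/def2-TZVP//B3LYP-D3(BJ)/def2-SVP in the gas phase. The last entry is a 9.8 kcal/mol reaction energy in electronic energy between the minima at the two ends of the path at ωB97M-V/def2-TZVP//B3LYP-D3(BJ)/def2-SVP in the gas phase.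

Back to the barrier, to write the differences down level by level. Start with the dispersion term: at B3LYP-D3(BJ)/def2-SVP, in electronic energy, the D3(BJ) dispersion term lowers the barrier, counted from the minimum at the reactant end of the path, by 1.8 kcal/mol. For the second single point, set against B3LYP-D3(BJ)/def2-SVP, M06-2X/def2-TZVP//B3LYP-D3(BJ)/def2-SVP raises the barrier, counted from the minimum at the reactant end of the path, by 3.2 kcal/mol, both in electronic energy in the gas phase. And for the third, set against B3LYP-D3(BJ)/def2-SVP, ωB97M-V/def2-TZVP//B3LYP-D3(BJ)/def2-SVP raises the barrier, counted from the minimum at the reactant end of the path, by 3.6 kcal/mol, both in electronic energy in the gas phase.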